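`C[c:9]1[n:5][n:11][cH:4][n:2][n:3]1.[CH:6]#[CH:10]>>C[C@@:9]12[N:5]=[N:11][C@@H:4]([N:2]=[N:3]1)[CH:10]=[CH:6]2`

`C[c:9]1[n:5][n:11][cH:4][n:2][n:3]1.CC(C)[C:10]#[CH:6]>>CC(C)[C:10]1=[CH:6][C@@:9]2(C)[N:5]=[N:11][C@@H:4]1[N:2]=[N:3]2`

As drawn, from left to right, either reaction is a Diels-Alder reaction of an azine with an alkyne.

The single change: C10 of the alkyne carries a hydrogen in the hydrogen member and an isopropyl group in the isopropyl member. The rest of the two drawings is identical. The azine is a six-membered ring of four nitrogens and two carbons, read around as C9, N5, N11, C4, N2, N3; C9 bears a methyl group and C4 a hydrogen. The alkyne is acetylene in the hydrogen member and a terminal alkyne in the isopropyl member, with a hydrogen on C6 in both. In both members C9-C6 and C4-C10 form, two new bonds, and no bond breaks as drawn. Within the azine ring, C9-N3, C9-N5, N2-C4 and N11-C4 drop to single bonds, while N3-N2 and N5-N11 rise to double bonds. C6-C10 goes from triple to double. Note for later: the changed group sits directly on a reacting atom. C10 is the carbon that bonds to C4. Each product is a bridged bicycle with C9 and C4 as bridgeheads, linked by three two-atom bridges: N5-N11, N3-N2 and C6-C10. In the isopropyl member's product, the isopropyl group stays on C10.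

Both media use one set of geometries, optimised in the gas phase; every barrier below is an electronic energy at B3LYP-D3(BJ)/def2-SVP; either member's barrier starts from the separated molecules; which barrier is the lower is said only for gaps over 1.0 kcal/mol.

The hydrogen member comes to a barrier of 14.2 kcal/mol in the gas phase, the isopropyl member to one of 12.7 kcal/mol, a gap of 1.5 kcal/mol with the isopropyl member as the lower.

In a conductor-like polarizable continuum model of toluene, the hydrogen member has a barrier of 14.2 kcal/mol and the isopropyl member one of 12.8 kcal/mol; the gap is 1.4 kcal/mol, and the lower barrier is the isopropyl member's.

Set against the gas phase, the conductor-like model of toluene moves the hydrogen member's barrier by 0.0 kcal/mol and the isopropyl member's by +0.1 kcal/mol; the gap, the isopropyl member's barrier less the hydrogen member's, goes from -1.5 kcal/mol to -1.4 kcal/mol: a move of 0.1 kcal/mol.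

With 100 pairs of 84 reactions of this class counted, a single barrier moves by a median of 0.2 kcal/mol, the gap of a pair by a median of 0.2 kcal/mol, signs left aside; eight of ten gaps stay within 0.5 kcal/mol; of the 46 pairs whose gap is called in the gas phase, the order in the conductor-like model of toluene is the same in 38, the reverse in none and too close to call in 8; the class's count takes in this pair too.

If a further pair of this class is in question, the gap in the gas phase stands for the gap in the conductor-like model of toluene, give or take 0.5 kcal/mol in eight cases of ten; a barrier by itself moves by 0.2 kcal/mol in the median, no further than a gap (0.2 kcal/mol); the 0.5 kcal/mol comes from the spread of the gaps' moves and says nothing of the error of the continuum model.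

This pair's gap moves by 0.1 kcal/mol, within the allowance of 0.5 kcal/mol; the isopropyl member has the lower barrier in the gas phase and in the conductor-like model of toluene alike: the order holds.

How often such an estimate holds was counted on some computed cases of the class; for further cases it may hold less often.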